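`C=C[N:7]=[N+:9]=[N-:6].C/[CH:8]=[CH:1]/[N+](=O)[O-]`

The two reactions differ in one group, the one on C1: a nitro group in one alkene, `C/[CH:8]=[CH:1]/[N+](=O)[O-]`, and a methyl group in the other, `C/[CH:8]=[CH:1]/C`. Everything else is shared. C8 carries a methyl group in both alkenes, and both meet the same partner, `C=C[N:7]=[N+:9]=[N-:6]`, where N7 bears the vinyl group, N6 is the terminal nitrogen and N9 stands between them.

The nitro member runs as `C=C[N:7]=[N+:9]=[N-:6].C/[CH:8]=[CH:1]/[N+](=O)[O-]>>C=C[N:7]1[N:9]=[N:6][C@H:1]([N+](=O)[O-])[C@H:8]1C`, and the methyl member as `C=C[N:7]=[N+:9]=[N-:6].C/[CH:8]=[CH:1]/C>>C=C[N:7]1[N:9]=[N:6][C@@H:1](C)[C@@H:8]1C`. Two bonds form, N7-C8 and N6-C1, while C8-C1 and N7-N9 each drop to a single bond inside a new ring of five atoms. The changed group sits directly on a reacting atom: C1 takes on the new bond to N6.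

Does a swap on that atom alter the barrier of the step? Does it alter the charge on the nitrogen atoms at the transition state? Does it alter where the step ends?

The barrier comes up for answer at once. What follows is electronic energy at ωB97M-V/def2-TZVP on geometries from B3LYP-D3(BJ)/def2-SVP in the gas phase, with each barrier counted from the separated molecules, wherever nothing else is named. Across the pair, from the methyl member to the nitro member the barrier in electronic energy above the separated molecules at ωB97M-V/def2-TZVP//B3LYP-D3(BJ)/def2-SVP in the gas phase goes down by 2.9 kcal/mol, from 20.9 kcal/mol to 18.0 kcal/mol.

That leaves the transition states. How far has each member travelled along its path at the saddle point? By bond order is meant the Wiberg bond order in the IAO basis, by charge the IAO charge, at B3LYP-D3(BJ)/def2-SVP. In the calculation, the transition state is early in both members.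

The group stands on C1. The nitrogen bonding to it is N6. What charge does N6 carry in each transition state? The charge on N6 at the transition state of the methyl member, -0.16 e, is more negative than that at the transition state of the nitro member, -0.12 e.

The other new bond is N7-C8, and C8 stands next to C1. What charge sits on the nitrogen of that bond? The charge on N7 at the transition state of the methyl member, -0.19 e, is more negative than that at the transition state of the nitro member, -0.15 e.

What of the two carbon atoms themselves, and of how evenly the new bonds form? The two members are about the same in the mean share of their change in bond order that the two forming bonds have made, the charge on C8, the charge on C1 and the synchronicity, all at the transition state.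

Where does each step end? Both products hold the ring of N7, N9, N6, C1 and C8, with N9 and N6 joined by a double bond and the vinyl group still on N7. The reaction energy in electronic energy between the separate, relaxed molecules of the two sides at ωB97M-V/def2-TZVP//B3LYP-D3(BJ)/def2-SVP in the gas phase for the nitro member, -29.7 kcal/mol, is higher than that for the methyl member, -34.2 kcal/mol.

And the barrier at the level used for the geometries? The barrier in electronic energy above the separated molecules at B3LYP-D3(BJ)/def2-SVP in the gas phase for the nitro member, 12.5 kcal/mol, is lower than that for the methyl member, 14.1 kcal/mol.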